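Trifluoromethyl groups stand next to the reacting atoms in both molecules of `FC(F)(F)[C:9]#[N+:5][O-:2].C[C:4](C)=[N:8]C(F)(F)F>>C[C:4]1(C)[O:2][N:5]=[C:9](C(F)(F)F)[N:8]1C(F)(F)F`. The step drawn here, read from left to right, is a 1,3-dipolar cycloaddition of a nitrile oxide to an imine.

What does each molecule bring to the step? In the nitrile oxide `[O-:2][N+:5]#[C:9]C(F)(F)F`, C9 carries a trifluoromethyl group and is joined by a triple bond to N5. N5 bears a formal positive charge and is joined by a single bond to O2, which bears a formal negative charge. In the imine `C[C:4](C)=[N:8]C(F)(F)F`, C4 carries two methyl groups and no hydrogen, and a double bond joins it to N8. The second trifluoromethyl group stands directly on N8.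

Which bonds change as drawn? Two bonds form, and both join one molecule to the other. The new bond C9-N8 links the carbon of the nitrile oxide to the nitrogen of the imine. The new bond O2-C4 links the oxygen to the imine carbon with its two methyl groups. C9-N5 drops to a double bond, and N8-C4 drops to a single bond. O2-N5 is drawn as a single bond on both sides of the arrow. No bond breaks.

What do the reacting atoms make at the saddle point? There they form a ring of five atoms.

What is new in the product? The molecule `C[C:4]1(C)[O:2][N:5]=[C:9](C(F)(F)F)[N:8]1C(F)(F)F` holds a five-membered ring and no formal charges. In this ring C4 bears its two methyl groups beside O2 and N8, and C9 bears its trifluoromethyl group.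

On geometries from B3LYP-D3(BJ)/def2-SVP throughout: electronic energies in the gas phase, with barriers from the separated molecules. Between B3LYP-D3(BJ)/def2-SVP and B3LYP-D3(BJ)/def2-TZVP this step's barrier moves by +4.9 kcal/mol: from 6.4 kcal/mol to 11.3 kcal/mol. Among the 57 steps of its class computed alike the median move is +3.1 kcal/mol; between +2.1 kcal/mol and +4.2 kcal/mol lie eight of ten: this step lies over the upper end of that span. A next step of this class computed alike: its barrier at B3LYP-D3(BJ)/def2-SVP plus the class's median, give or take 1.1 kcal/mol, is what to expect at B3LYP-D3(BJ)/def2-TZVP: it held in eight of ten or more of these steps. For this step the sum did not come within the allowance: 9.5 kcal/mol, 1.8 kcal/mol from its barrier at B3LYP-D3(BJ)/def2-TZVP; with nothing added the two barriers lie 4.9 kcal/mol apart; this step is itself among the 57 steps counted.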